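The ring of atoms in which the bonds change comes before any energy, and it has to be read off the step as drawn: `C1CC[CH:8]=[N+:9]([O-:7])C1.C/[CH:5]=[CH:2]\C=O>>C[C@H:5]1[O:7][N:9]2CCCC[C@@H:8]2[C@H:2]1C=O`. Five atoms make up that ring: C8, N9 and O7 from `[O-:7][N+:9]1=[CH:8]CCCC1`, C5 and C2 from `C/[CH:5]=[CH:2]\C=O`. In the first molecule, C8 carries one hydrogen and a double bond to N9, and O7 on N9 bears the negative formal charge, with the positive one on N9. In the second, C2 bears the formyl group, C5 bears the methyl group, and the two are joined by a double bond. Two bonds have to be made: C8-C2 forms and O7-C5 forms. C8-N9 drops to a single bond, and C2-C5 drops to a single bond. The step drawn here, read from left to right, is a 1,3-dipolar cycloaddition of a nitrone to an alkene. The saddle point in this calculation is exo, and s-trans at the carbonyl group on C2.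

How high does this step stand? Before any number can answer that, two things have to be known. Which kind of energy is quoted, and from which zero is it counted? What follows is electronic energy at ωB97M-V/def2-TZVP on geometries from B3LYP-D3(BJ)/def2-SVP in the gas phase, with each barrier counted from the separated molecules, wherever nothing else is named. The saddle point carries a barrier of 4.1 kcal/mol in electronic energy above the separated molecules at ωB97M-V/def2-TZVP//B3LYP-D3(BJ)/def2-SVP in the gas phase.

Is a bare electronic figure enough? The molecules also vibrate, so zero-point energy is the next term to ask about. With it the calculation has a barrier of 5.9 kcal/mol in electronic energy with zero-point energy above the separated molecules at ωB97M-V/def2-TZVP//B3LYP-D3(BJ)/def2-SVP in the gas phase. What of enthalpy? Here the count comes to a barrier of 5.2 kcal/mol in enthalpy above the separated molecules at ωB97M-V/def2-TZVP//B3LYP-D3(BJ)/def2-SVP in the gas phase. And free energy? The saddle point now stands at a barrier of 19.2 kcal/mol in free energy (harmonic, 1 atm) above the separated molecules at ωB97M-V/def2-TZVP//B3LYP-D3(BJ)/def2-SVP in the gas phase. Do the low modes change that figure? Their treatment gives a barrier of 19.7 kcal/mol in free energy (low modes after Grimme, 1 atm) above the separated molecules at ωB97M-V/def2-TZVP//B3LYP-D3(BJ)/def2-SVP in the gas phase.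

One more choice remains open. The standard state of a free energy for dissolved molecules is the fixed concentration at which each species is taken to be present. Moving to that standard state brings a barrier of 17.3 kcal/mol in free energy (harmonic, 1 M) above the separated molecules at ωB97M-V/def2-TZVP//B3LYP-D3(BJ)/def2-SVP in the gas phase. With the low modes treated as before, the calculation arrives at a barrier of 17.8 kcal/mol in free energy (low modes after Grimme, 1 M) above the separated molecules at ωB97M-V/def2-TZVP//B3LYP-D3(BJ)/def2-SVP in the gas phase.

All of these count from the separated molecules. Is that the only place to start? The two partners also form a complex, and a count can begin there. From that complex the saddle point carries a barrier of 14.4 kcal/mol in electronic energy above the complex of the two partners at ωB97M-V/def2-TZVP//B3LYP-D3(BJ)/def2-SVP in the gas phase. Turning to free energy at the same zero, the calculation has a barrier of 16.2 kcal/mol in free energy (low modes after Grimme, 1 atm) above the complex of the two partners at ωB97M-V/def2-TZVP//B3LYP-D3(BJ)/def2-SVP in the gas phase. How far apart do the two zeros lie? Counted from the complex of the two partners the barrier in electronic energy at B3LYP-D3(BJ)/def2-SVP in the gas phase is 12.7 kcal/mol higher than counted from the separated molecules. One caution: in a basis of this size each partner borrows the other's basis functions once the two are close, which lowers the complex and the transition state by a few kcal/mol against the separated molecules (basis-set superposition).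

Where does the step lead? The step has a reaction energy of -20.2 kcal/mol in electronic energy between the minima at the two ends of the path at ωB97M-V/def2-TZVP//B3LYP-D3(BJ)/def2-SVP in the gas phase. The same step has a reaction energy of -10.6 kcal/mol in electronic energy between the minima at the two ends of the path at B3LYP-D3(BJ)/def2-SVP in the gas phase.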